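Take this molecule: `[c:4]1(nc2ccc(-c3ccccn3)cn2c1)[C:7]([NH:1][c:3]1[cH:2]ccc(F)n1)=[O:6]` You ask: how much does it cost to turn this amide? Start at the fluorine on the pyridine ring and walk round to C3, which sits beside the ring nitrogen and carries N1. N1 holds H1 and is bonded to C7, the carbonyl carbon bearing O6 and joined to C4 of the fused imidazole ring. The moving part is C7-N1. What happens here is a rotation around the carbon-nitrogen bond in an N-aryl amide. The answer comes as a forecast and then a calculation. OrbMol v2 (a neural network potential) produced both geometries and energies.

A blind forecast came first; it saw the structures, the kind of step and a remark on the starting form, and no number. The forecaster placed the fluoropyridyl ring on the oxygen side at the start, with H1 reaching toward the adjacent nitrogen of the fused imidazole ring in a hydrogen-bonded contact, and judged that start a well-stabilised minimum. It reasoned that rotation first broke the nitrogen-to-carbonyl resonance, a heavy cost in a simple secondary amide, that the electron-poor ring competed for the N1 lone pair and eased that cost, and that the lost hydrogen bond and flat contacts added some of it back. It therefore settled on a tall barrier, with N1 somewhat pyramidal at the saddle. At the end it saw H1 beside O6, the aryl group pressed against the fused heteroaryl group and the hydrogen bond gone, and it placed the end well above the start. It also pictured the axis losing its partial double-bond character and lengthening at the saddle.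

Barriers start from the starting form, in gas-phase electronic energy, where nothing else is named. The step costs a 6.0 kcal/mol barrier in electronic energy. A single initial conformer stands behind the barrier. The free energy view gives a free energy barrier of 6.2 kcal/mol at 298 K and one atmosphere (low modes after Grimme). Only one of the two ways over the top was followed. The end lies 1.1 kcal/mol below the start in electronic energy. That leaves 7.1 kcal/mol in electronic energy for the reverse step. In free energy at 298 K the end lies at -1.1 kcal/mol against the start. OrbMol v2 aims to copy ωB97M-V with def2-TZVPD.

The side of O6 is held by C3 in the first minimum and by H1 in the second minimum. The dihedral angle O6-C7-N1-H1 runs from about 155° through 76° at the saddle to about 10°. In the first minimum the torsion angle O6-C7-N1-C3 is about -5°, at the saddle point -59°, in the second minimum about -150°. At the saddle point both groups on N1 lean toward O6, one on each face of the carbonyl plane. C7-N1 passes from 1.39 Å in the first minimum to 1.46 Å at the saddle point and to 1.39 Å in the second minimum. In the first minimum the sum of the three bond angles at N1 is 357°, at the transition state about 345°, in the second minimum 357°. The group joined through N1-C3 turns as well. The tilt about N1-C3, counted from flat, reads about 30° at the saddle point, against about 40° in the first minimum and about 10° in the second minimum. C7-C4 turns as well on the way. C7-C4 stands at 1.47 Å at the saddle point, against 1.49 Å in the first minimum and 1.49 Å in the second minimum.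

Now the forecast meets the calculation. For the barrier in electronic energy the forecast stood at 18.0 kcal/mol, 12.0 kcal/mol too high. On the end minus the start in electronic energy the forecaster said 8.0 kcal/mol, which is 9.1 kcal/mol too high. The guess of 1.44 Å for the axis at the transition state ended up 0.02 Å too short.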